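The forecaster had the drawing, the bonds that change, the level and the medium. It had no number of the calculation: no energy, no length, no bond order. I start from that same drawing. I write the step down: `C#[C:2][CH:1](C)[CH:4](C)[C:7](C)=O>>C/[CH:1]=[CH:4]\C.C#[C:2][C:7](C)=O`.

I read it atom by atom. C2 is the inner alkyne carbon, and it sits on C1. C1 carries a methyl group and is bonded to C4. C4 carries a methyl group and the carbonyl carbon C7. C7 bears the oxygen and a third methyl group. Now the changes. C1-C2 breaks. C4-C7 breaks. C7-C2 forms. C4-C1 rises to a double bond. The reacting atoms C1, C2, C7 and C4 form a ring of four atoms at the transition state. The two products are `C/C=C\C` and `C#CC(C)=O`.

Now the forecaster's reasoning. The forecaster reasoned that two single bonds must weaken ahead of any return from the new bonds. It expected a costly step for that reason. It thought the oxygen next to C7 would ease the cleavage of C4-C7. It expected the methyl groups on C1 and C4 to help the emerging alkene. The forecaster concluded that this help would leave the step costly. It pictured C2 bridging between C1 and C7 at the saddle point. It expected C1-C2 to be stretched but unbroken there. It reasoned that C4-C7 would have no bridging pi system to assist it. It expected C4-C7 to be the longer of the two. It judged that the old bonds and the new bond would all stand near the middle of their change. It concluded that the transition state would be central.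

I turn to the calculation and fix my terms: unless something else is named, an energy here is an electronic energy at ωB97M-V/def2-TZVP on geometries from B3LYP-D3(BJ)/def2-SVP in the gas phase, and a barrier is counted from the minimum at the reactant end of the path. The two ends of the path come up for me at once. Between them the calculation gives a reaction energy in electronic energy between the minima at the two ends of the path at ωB97M-V/def2-TZVP//B3LYP-D3(BJ)/def2-SVP in the gas phase that comes to 24.5 kcal/mol. Now the climb itself. Keeping the structures of the saddle point and of the minima on both sides as B3LYP-D3(BJ)/def2-SVP gave them, the barrier in electronic energy above the minimum at the reactant end of the path in the gas phase is 80.3 kcal/mol at B3LYP-D3(BJ)/def2-SVP, 83.9 kcal/mol at M06-2X/def2-TZVP and 84.2 kcal/mol at ωB97M-V/def2-TZVP. The blind forecast of 52.0 kcal/mol for the barrier in electronic energy above the minimum at the reactant end of the path at ωB97M-V/def2-TZVP//B3LYP-D3(BJ)/def2-SVP in the gas phase lies 32.2 kcal/mol under the calculated value.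

Next, the geometry, one bond at a time. I take the bond to the alkyne carbon. The reactant has C1-C2 measuring 1.47 Å at the reactant end of the path. The saddle point has C1-C2 measuring 2.03 Å at the transition state. The forecast of 2.10 Å for C1-C2 is 0.07 Å longer than the calculated value and counts as a hit.

Now the bond to the carbonyl carbon. The reactant has C4-C7 measuring 1.54 Å at the reactant end of the path. The saddle point has C4-C7 measuring 1.71 Å at the transition state. For this bond, the forecast of 2.20 Å for C4-C7 is 0.49 Å longer than the calculated value. The guess that C4-C7 would be the longer breaking bond does not hold: at the saddle point it is shorter than C1-C2.

The new bond remains. For it I note C7-C2 measuring 1.66 Å and C7-C2 measuring 1.46 Å at the product end of the path.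

Lengths alone leave me short of a scale, so I take one up. I commit to this one: charges are IAO charges and bond orders are Wiberg bond orders in the IAO basis, at B3LYP-D3(BJ)/def2-SVP. The saddle point carries C7-C2 with a bond order of 0.72 at the transition state, C4-C7 with a bond order of 0.69 and C1-C2 with a bond order of 0.35. The alkene bond shows C4-C1 with a bond order of 1.13.

I check the atoms of the breaking bond C1-C2. The reactant has C1 with a charge of -0.09 e at the reactant end of the path and C2 with a charge of -0.03 e. The saddle point has C1 with a charge of 0.06 e at the transition state and C2 with a charge of -0.11 e.

Now the shares of change. C7-C2 has made 70% of its change in bond order, and C1-C2 has made 67% of its change in bond order. The third share belongs to the other breaking bond: C4-C7 has made 27% of its change in bond order. Against the guess that each bond would stand near the middle of its change, C4-C7 falls short of the middle, while C7-C2 and C1-C2 lie past it. Along the path the bonds change in one stage. One figure covers all three bonds. The three forming and breaking bonds have made 55% of their change in bond order on average at the transition state. On the look of the saddle point, the blind forecast that the transition state would be central holds: the saddle point is central.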